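The reactant end of the path holds two molecules, `C[CH:2]=[N+:3]=[N-:4]` and `CCOC(=O)[CH:7]=[C:8](C)C`, and each still has every bond as drawn. In the diazo compound a chain of three atoms runs from C2 through N3 to N4: C2 carries a methyl group and a hydrogen, N3 bears a formal positive charge and N4 a formal negative one. In the ester, C7 carries the ester group and a hydrogen, C8 carries two methyl groups, and a double bond joins the two. The drawn product is `CCOC(=O)[C@H:7]1[N:4]=[N:3][C@@H:2](C)[C:8]1(C)C`, a five-membered ring of C2, N3, N4, C7 and C8 with no formal charges left, and with N3 and N4 joined by a double bond. C2 and C7 are its two stereocentres as drawn.

As drawn, from left to right, this step is a 1,3-dipolar cycloaddition of a diazo compound to an alkene.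

Set the two sides against each other and the changes can be read off. Two bonds form, C2-C8 and N4-C7, so the two ends of the chain of three atoms close onto the two carbons of the double bond. C2-N3 drops to a single bond, and C8-C7 drops to a single bond.

For all that comes next, energies are given in electronic energy at B3LYP-D3(BJ)/def2-SVP in the gas phase and a barrier is counted from the complex of the two partners, unless something else is named. The bond orders are of Wiberg's kind, in the IAO basis and the charges are IAO charges.

The two forming bonds are the ones to watch on the climb. How far apart do C2 and C8 stand there, and N4 and C7? Once 23% of the stretch of the path in which the bonds change lies behind, the electronic energy at B3LYP-D3(BJ)/def2-SVP in the gas phase has come to 14.0 kcal/mol above the complex of the two partners; C2-C8 measures 2.36 Å (bond order 0.21), N4-C7 measures 2.52 Å (0.12).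

The next place to look is the top of the climb, where C2, N3, N4, C7 and C8 form a ring of five atoms. Where does the transition state lie? 36% of the stretch of the path in which the bonds change lies before the transition state. The two forming bonds have made 32% of their change in bond order at the transition state, on average: by that measure (under 40% early, over 60% late) it is early; where it lies on the way, in per cent of the stretch, is another measure.

How high does it stand? In the calculation, the climb comes out as a barrier of 16.1 kcal/mol at B3LYP-D3(BJ)/def2-SVP in the gas phase, in electronic energy, above the complex of the two partners. Beside it stands a barrier of 18.0 kcal/mol at ωB97M-V/def2-TZVP//B3LYP-D3(BJ)/def2-SVP in the gas phase, in electronic energy, above the complex of the two partners.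

The path has a single stage. What do C2-C8 and N4-C7 measure on the other side of the transition state? Once 99% of the stretch of the path in which the bonds change lies behind, the electronic energy at B3LYP-D3(BJ)/def2-SVP in the gas phase has come to 16.6 kcal/mol below the complex of the two partners; C2-C8 measures 1.58 Å (bond order 0.94), N4-C7 measures 1.64 Å (0.87). The point at 99% of that stretch is not the path's end: its energy stands 4.7 kcal/mol above the minimum at the product end of the path. The calculation gives a -21.3 kcal/mol reaction energy at B3LYP-D3(BJ)/def2-SVP in the gas phase, in electronic energy, between the minima at the two ends of the path. B3LYP-D3(BJ)/def2-SVP puts this step's reaction energy too high: on the same geometries ωB97M-V/def2-TZVP gives -30.5 kcal/mol.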